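`Brc1ccc([C:6]2=[CH:7][CH:5]=[CH:2][C@@H:9]2[SiH3:8])cc1>>Brc1ccc([C@:6]2([SiH3:8])[CH:9]=[CH:2][CH:5]=[CH:7]2)cc1`

`F[C:6]1=[CH:7][CH:5]=[CH:2][C@H:9]1[SiH3:8]>>F[C@:6]1([SiH3:8])[CH:7]=[CH:5][CH:2]=[CH:9]1`

As drawn, from left to right, either reaction is a [1,5]-sigmatropic shift of a silyl group around a cyclopentadiene ring.

What stays the same in the 4-bromophenyl member and the fluoro member is the frame: a ring of five carbons with two double bonds and a silyl group on its one saturated carbon. In both reactants that saturated carbon is C9, which bears the silicon atom Si8 and one hydrogen. The ring runs from C9 through C2, C5, C7 and C6 and back to C9, with double bonds drawn at C6-C7 and C5-C2. In both reactions the bond Si8-C6 forms and the bond Si8-C9 breaks, so the silyl group passes to a ring neighbour of C9. C6-C7 and C5-C2 drop to single bonds, and C9-C2 and C7-C5 rise to double bonds. The one group that is changed sits on C6, directly on the atom that gains the silyl group. In the 4-bromophenyl member C6 carries a benzene ring with bromine opposite its point of attachment; in the fluoro member C6 carries a fluorine atom. Each product is again a cyclopentadiene, now with C6 as its saturated carbon, bearing the silyl group and the changed group, and with one hydrogen on each of C9, C2, C5 and C7.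

A barrier means, for both members, the height above the reactant at its lowest located minimum; a gap is called only where it is larger than 1.0 kcal/mol; the barriers are told in electronic energy, all of them at B3LYP-D3(BJ)/def2-SVP; no structure is optimised anew in the solvent model: the geometries are the gas-phase ones.

The 4-bromophenyl member comes to a barrier of 17.2 kcal/mol in the gas phase, the fluoro member to one of 19.8 kcal/mol: the two lie 2.6 kcal/mol apart, and the 4-bromophenyl member has the lower barrier.

In a conductor-like polarizable continuum model of acetonitrile the barrier is 17.3 kcal/mol for the 4-bromophenyl member and 19.8 kcal/mol for the fluoro member: the 4-bromophenyl member has the lower one, by 2.5 kcal/mol.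

Set against the gas phase, the conductor-like model of acetonitrile moves the 4-bromophenyl member's barrier by +0.1 kcal/mol and the fluoro member's by 0.0 kcal/mol: the gap (the fluoro member's barrier less the 4-bromophenyl member's) goes from +2.6 kcal/mol to +2.5 kcal/mol and so moves by 0.1 kcal/mol.

For the 132 pairs counted in this class, which 107 reactions make up, 0.1 kcal/mol is the median size of a barrier's move and 0.2 kcal/mol that of a gap's; eight of ten gaps move by 0.5 kcal/mol or less; among the 98 pairs with a called gap in the gas phase the order is the same in the conductor-like model of acetonitrile for 95, the other way round for none and too close to call for 3; this pair is one of those counted.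

If a further pair of this class is in question, the gap in the gas phase carries over to the conductor-like model of acetonitrile as it is, within 0.5 kcal/mol in eight cases of ten; a barrier by itself moves by 0.1 kcal/mol in the median, no further than a gap (0.2 kcal/mol); what is counted is how the change of medium carries through a pair, not the error of the continuum model.

The gap of this pair moves by 0.1 kcal/mol, which lies within the 0.5 kcal/mol of eight in ten; the pair's order holds: the 4-bromophenyl member has the lower barrier in the gas phase and in the conductor-like model of acetonitrile.

How often such an estimate holds was counted on some computed cases of the class; for further cases it may hold less often.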